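Question: in the step `CC(=O)O/[CH:4]=[CH:6]/[CH:9]=[CH2:8].C[C:5](c1ccco1)=[S:1]>>CC(=O)O[C@@H:4]1[CH:6]=[CH:9][CH2:8][S:1][C@@:5]1(C)c1ccco1`, which bonds are new on the product side, which are gone, and between which atoms?

The diene `CC(=O)O/[CH:4]=[CH:6]/[CH:9]=[CH2:8]` carries an acetyloxy group on C4, bound through its oxygen, and C4 also bears one hydrogen. Its four carbons run in the order C4, C6, C9, C8, with double bonds between C4 and C6 and between C9 and C8 and a single bond between C6 and C9; C8 is a methylene end. The thiocarbonyl compound `C[C:5](c1ccco1)=[S:1]` has C5 double-bonded to S1, and C5 bears a methyl group and a furan ring, attached through the ring carbon next to the ring oxygen.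

As drawn, from left to right, this step is a hetero-Diels-Alder reaction of a diene with a thiocarbonyl compound.

The two molecules become one, `CC(=O)O[C@@H:4]1[CH:6]=[CH:9][CH2:8][S:1][C@@:5]1(C)c1ccco1`, which contains a ring of six atoms: S1, C5, C4, C6, C9 and C8. The new bond C4-C5 joins the carbon with the acetyloxy group to the thiocarbonyl carbon. The new bond C8-S1 joins the methylene end to sulfur. No pair of atoms bonded on the left is parted on the right. C5-S1 drops to a single bond, as do C4-C6 and C9-C8, and C6-C9 rises to a double bond. In the product, C5 carries S1, C4, the methyl group and the furan ring, and bears no hydrogen. C4 carries the acetyloxy group, C5, C6 and its hydrogen. Both are drawn as stereocentres. S1 has two carbon neighbours, C5 and C8.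

The two levels differ in how the energy is computed, not in the structures: the geometries are those of B3LYP-D3(BJ)/def2-SVP; all energies are electronic energies in the gas phase; each reaction energy is taken between the separate, relaxed molecules of the two sides.

The reaction energy of this step is -29.0 kcal/mol at B3LYP-D3(BJ)/def2-SVP, -34.9 kcal/mol at ωB97M-V/def2-TZVP: a shift of -5.9 kcal/mol.

For this class (160 counted steps), the same change of level shifts the reaction energy by -3.8 kcal/mol in the median, by -5.9 kcal/mol to -1.6 kcal/mol in eight of ten; this step, one of those counted, lies at the lower end of that span.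

On a further step of the class, take 3.8 kcal/mol off the value at B3LYP-D3(BJ)/def2-SVP, and the result estimates that step's reaction energy at ωB97M-V/def2-TZVP; 2.2 kcal/mol is the margin (how far that span reaches from its median); it is the shift's spread that the margin measures: how near either level comes to the true value is another matter; 2.2 kcal/mol of margin on a median of 3.8 kcal/mol is more than half: what carries to a further step is the direction of the shift more than its size.

This step by the rule: -29.0 kcal/mol less 3.8 kcal/mol comes to -32.8 kcal/mol; the calculation at ωB97M-V/def2-TZVP has -34.9 kcal/mol, 2.1 kcal/mol away, inside the margin; the rule aside, 5.9 kcal/mol separates the value at B3LYP-D3(BJ)/def2-SVP from the value at ωB97M-V/def2-TZVP.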